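`COC(=O)C[N+:8](=[CH2:9])[O-:5].COC[C:4]#[N:3]`

The ring of atoms in which the bonds change holds five atoms at the saddle point, C9, N8, O5, C4 and N3, and they come from the two molecules of `COC(=O)C[N+:8](=[CH2:9])[O-:5].COC[C:4]#[N:3]>>COC[C:4]1=[N:3][CH2:9][N:8](CC(=O)OC)[O:5]1`. As drawn, from left to right, this step is a 1,3-dipolar cycloaddition of a nitrone to a nitrile.

The nitrone supplies three of these atoms as a chain: the methylene carbon C9, double-bonded to N8, and O5, singly bonded to N8. As drawn, N8 carries a formal positive charge and O5 a formal negative charge. C9 bears two hydrogens and no other substituent. The third substituent on N8 is a methylene group that leads on to a methyl ester, so the ester group stands outside the reacting atoms, one carbon away from N8. The nitrile supplies the other two atoms, C4 and N3, joined by a triple bond, and it has no formal charges. N3 is the terminal atom and bears no substituent. C4 carries a methoxymethyl group, whose ether oxygen stands two bonds from C4.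

The ends of the two chains pair up: C9 of the nitrone with N3 of the nitrile, and O5 of the nitrone with C4 of the nitrile. Two bonds form, C9-N3 and O5-C4. C9-N8 drops to a single bond, and N3-C4 drops to a double bond. The product is a neutral molecule with a new ring, closed by these two new bonds. In it, C9 is a methylene group linking N3 and N8, and C4 bears the methoxymethyl group and O5 as well as its double bond to N3. N8 holds the arm with the ester group and no longer carries a formal charge, as does O5.

Counted from the separated molecules; in this class two molecules meet at the saddle point; all at B3LYP-D3(BJ)/def2-SVP, geometries and harmonic frequencies too, as ideal gases at 298.15 K and 1 atm each. From electronic to Gibbs free energy a barrier adds three changes: zero-point energy, thermal enthalpy, and entropy times minus the temperature. In electronic energy 3.3 kcal/mol, in free energy 18.7 kcal/mol: this reaction's correction comes to +15.4 kcal/mol. Two molecules become one unit at the saddle point, so free motion turns into vibration: the entropy term alone comes to +14.4 kcal/mol. 49 reactions counted for the class: a median correction of +14.1 kcal/mol, four in five between +13.5 kcal/mol and +14.8 kcal/mol; here it lies over that range. Adding 14.1 kcal/mol to the electronic barrier of each of these reactions gave the one in free energy to within 0.7 kcal/mol in at least four cases in five: the margin to keep. For this reaction the sum is 17.4 kcal/mol, the computed barrier 18.7 kcal/mol: a gap of 1.3 kcal/mol, outside the margin.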